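`[CH:9]#[N+:6][NH-:7].COC(OC)[CH:2]=[C:5](C)C`

How far does the barrier of this ring closure move when the group on C2 is a cyclopentyl group in place of a dimethoxymethyl group?

Let us begin with the drawing, before any energy comes in. The first member is `[CH:9]#[N+:6][NH-:7].COC(OC)[CH:2]=[C:5](C)C>>COC(OC)[C@H:2]1[NH:7][N:6]=[CH:9][C:5]1(C)C`. Here the small molecule `C#[N+][NH-]` meets the alkene `COC([CH:2]=[C:5](C)C)OC`. In that alkene C5 carries two methyl groups, while C2 carries one hydrogen and a carbon with two methoxy groups on it. The second member, `[CH:9]#[N+:6][NH-:7].C[C:5](C)=[CH:2]C1CCCC1>>C[C:5]1(C)[CH:9]=[N:6][NH:7][C@@H:2]1C1CCCC1`, has a cyclopentyl ring on C2 where the first has the dimethoxymethyl group, and nothing else differs. Two bonds form: C9-C5 at the end with the two methyl groups and N7-C2 at the other end. C5-C2 drops to a single bond, N6-C9 drops from a triple to a double bond, and a ring of five atoms closes. The change sits directly on C2, an atom that gains a bond.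

Now think as the forecaster did, with the structures alone. The forecaster reasoned that the filled orbital of the small partner would meet the empty orbital of the alkene. A cyclopentyl group was expected to donate weakly and to raise that empty orbital. The forecaster reasoned that the two oxygens of the dimethoxymethyl group would pull electron density from C2 and lower that orbital. Next the forecaster pictured a contact between an acetal oxygen and the hydrogen on N7. The forecaster concluded that the dimethoxymethyl member would have the lower barrier. It judged that a definite gap would separate the two.

Unless something else is named, barriers are counted from the separated molecules and given in electronic energy, in the gas phase, at ωB97M-V/def2-TZVP//B3LYP-D3(BJ)/def2-SVP. The blind forecast that the dimethoxymethyl member would have the lower barrier holds: the barrier in electronic energy above the separated molecules at ωB97M-V/def2-TZVP//B3LYP-D3(BJ)/def2-SVP in the gas phase for the dimethoxymethyl member, 9.5 kcal/mol, is lower than that for the cyclopentyl member, 10.9 kcal/mol. On the size of the gap, the blind forecast of 2.0 kcal/mol for the gap by which the dimethoxymethyl member would lie below the other, both barriers taken in electronic energy above the separated molecules at ωB97M-V/def2-TZVP//B3LYP-D3(BJ)/def2-SVP in the gas phase, came out 0.6 kcal/mol too large, which counts as a hit. In the calculation, the barrier in electronic energy above the separated molecules at ωB97M-V/def2-TZVP//B3LYP-D3(BJ)/def2-SVP in the gas phase of the cyclopentyl member lies 1.4 kcal/mol above that of the dimethoxymethyl member.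

Next come the two transition states, and the place to begin is C2, where the group was changed. N7-C2 is the new bond at that atom, and C9-C5 is the new bond at the other end of the alkene. Bond orders are Wiberg bond orders in the IAO basis and charges are IAO charges, at B3LYP-D3(BJ)/def2-SVP. Take these two bonds and the carbon atoms C9 and C5 across the pair: the two members are about the same in the share of its change in bond order that C9-C5 has made, the share of its change in bond order that N7-C2 has made, the charge on C9 and the charge on C5, all at the transition state. Inside the dimethoxymethyl member, C9-C5 and N7-C2 are about equally far along at the transition state of the dimethoxymethyl member. Along the path, the transition state is early in both members.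

Now look at the two atoms of N7-C2 themselves. At the nitrogen end, the charge on N7 at the transition state of the dimethoxymethyl member, -0.35 e, is more positive than that at the transition state of the cyclopentyl member, -0.38 e. At the carbon end, which carries the changed group, the charge on C2 at the transition state of the cyclopentyl member, -0.12 e, is more positive than that at the transition state of the dimethoxymethyl member, -0.17 e.

Then there is the place where the step ends, with the ring closed: the reaction energy in electronic energy between the separate, relaxed molecules of the two sides at ωB97M-V/def2-TZVP//B3LYP-D3(BJ)/def2-SVP in the gas phase for the dimethoxymethyl member, -68.6 kcal/mol, and that for the cyclopentyl member, -68.1 kcal/mol, are about the same. Finally, the barrier in electronic energy above the separated molecules at B3LYP-D3(BJ)/def2-SVP in the gas phase for the dimethoxymethyl member, 6.3 kcal/mol, is lower than that for the cyclopentyl member, 7.4 kcal/mol.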